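`Cn1ncnc1COc1c(-c2ccccc2F)c2cn[n:9][c:3](-[c:8]3[c:2]([F:7])cc(F)c[cH:6]3)[n:1]2[n:5]1`

Start at the far end of this drawing, at the methyl group on a nitrogen of the five-membered ring that holds three nitrogens. From the neighbouring carbon of that ring, a methylene and an oxygen lead you to the fused core, where a five-membered ring shares an edge with a six-membered ring. The next carbon along carries a fluorophenyl ring. Now follow the six-membered ring round through N9 to C3, and you reach the moving part: the bond C3-C8, which holds a phenyl ring with two fluorines. What does this bond do? What happens here is the passage of two joined aromatic rings through a common plane. Who stands beside it? Next to the axis, N9 is bare, N1 belongs to a fused ring, C6 bears a hydrogen and C2 bears a fluorine. And who meets whom during the passage? In the flat form N1 lines up with C6, and N9 with C2. Every figure below comes from a single source. Both energies and geometries are those of OrbMol v2, which is a neural network potential.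

A forecaster studied the drawing alone. The forecaster saw no bulky neighbour on either side of C3, judged steric clash to be weak, and thought conjugation between the rings pulled them towards the plane. In the flat form to be crossed, F7 pointed at the lone pair of N9, a repulsive and somewhat tight contact, while H6 leaned towards N5 in a mildly attractive one, with room left by the wide outer angle of the five-membered ring. The forecaster took this as the better of the two flat forms, reasoning that fluorine on the N5 side would meet a lone pair with less relief. The repulsion at F7 still seemed strong enough to beat conjugation and turn the minimum out of the plane by a moderate angle, and the distant groups on the core were judged to play no part. Crossing the plane therefore seemed to cost only the strain at the fluorine, partly repaid by conjugation and the hydrogen contact, and the forecaster settled on a small barrier.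

Now set that forecast beside the calculation. Barriers count from the starting minimum, as gas-phase electronic energy, unless said otherwise. The passage costs a 3.5 kcal/mol barrier in electronic energy. A single initial conformer underlies the barrier. The guess of 1.5 kcal/mol for the barrier in electronic energy came out 2.0 kcal/mol too low. Beside it stands a barrier of 4.1 kcal/mol in free energy at 298 K, low modes treated after Grimme.

How far does the ring travel? The twist about C3-C8 reads 1° in the transition structure, against about 50° before the turn and about 50° after the turn. The guess for the twist at the start, 35°, lay about 15° too narrow. Where do the atoms meet? Where N1 passes C6, the nearest approach is N5···H6 at 2.07 Å. Where N9 passes C2, the nearest approach is N9···F7 at 2.57 Å. What happens to the bond and its angle? C3-C8 stays at 1.48 Å throughout. The angle C3-C8-C2 reads 121° in the transition state, against 121° before the turn and 120° after the turn. Do the two ends differ? The end minus the start is 0.6 kcal/mol in electronic energy, too little to call one the lower. In free energy at 298 K the end lies at 0.5 kcal/mol against the start. What did the method learn from? The potential imitates ωB97M-V with def2-TZVPD. And what of the other way through the plane? A second flat form, N1 beside C2, was left out.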